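`CC(C)C/[CH:4]=[CH:6]/[CH2:1][SiH:9](C)C`

Si9-C4 forms and Si9-C1 breaks as the silyl group moves from one end of a three-carbon chain, made up of C1, C6 and C4, to the other end; in the same step, C1-C6 rises to a double bond and C6-C4 drops to a single bond. The reactant, `CC(C)C/[CH:4]=[CH:6]/[CH2:1][SiH:9](C)C`, is an open-chain alkene with one silicon atom. Its double bond joins C4 and C6 and is drawn trans. C1 is a methylene carbon that links C6 to silicon. Besides C1, Si9 carries two methyl groups and one hydrogen. C4 carries one hydrogen and an isobutyl group: a methylene carbon attached to C4, then a methine carbon with two methyl groups. C6 carries one hydrogen and stands between C4 and C1.

The product, `CC(C)C[C@H:4]([CH:6]=[CH2:1])[SiH:9](C)C`, is an open-chain isomer of the reactant. C1 is the terminal methylene carbon of a vinyl group and carries two hydrogens, while C6 is the inner carbon of that group and carries one hydrogen. C4 is a saturated carbon with four different groups: a hydrogen, the isobutyl group, the vinyl group through C6, and the dimethylsilyl group through Si9. C4 is thus a stereocentre, drawn with one defined configuration; the reactant has no stereocentre. The isobutyl group stays on C4, and the two methyl groups and the hydrogen stay on Si9. Silicon has four bonds in both structures, and three of them are the same in reactant and product. In the product, the carbon that bears silicon also bears the isobutyl group, and C1 carries hydrogens alone.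

As drawn, this reaction is a 1,3-silyl shift of an allylsilane; a card of that class is counted over 33 such reactions that we have computed ourselves, each with a path that joins its two ends; all of them start from an (E)- or (Z)-3-substituted allylsilane with three hydrogens on silicon, an (E)-3-substituted allyldimethylsilane, or an (E)-crotylsilane with two hydrogens and an aryl or tert-butyl group on silicon; the card was counted without this reaction, of which the same holds. A barrier counts from the minimum at the reactant end of the path; all energies are electronic, at ωB97M-V/def2-TZVP//B3LYP-D3(BJ)/def2-SVP in the gas phase. The card's median barrier, 47.1 kcal/mol, serves as the estimate for this reaction; eight of ten of the card's barriers lie between 45.4 kcal/mol and 49.9 kcal/mol. The card's test on itself: each member is left out in turn and given the median of the others; the mean absolute error is 1.8 kcal/mol, and 76% of the estimates lie within two kcal/mol. Computed for this reaction itself, the barrier is 48.8 kcal/mol. That lies inside the span of the card's middle eight tenths. The estimate is 1.7 kcal/mol too low; this miss is about as large as the card's mean error, 1.8 kcal/mol. At the saddle point, Si9-C4: between 2.29 Å and 2.40 Å in eight of ten of the card's reactions, 2.36 Å in their median, which is the estimate, 2.36 Å in the calculation, 0.00 Å apart; Si9-C1: between 2.33 Å and 2.49 Å in eight of ten of the card's reactions, 2.37 Å in their median, which is the estimate, 2.35 Å in the calculation, 0.02 Å apart. As judged by how far its bonds have changed, the saddle point is central.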